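`C[Si:5](C)(C)[N:8](c1ccc(Br)cc1)[CH:4]=[O:6]`

The bond Si5-O6 has to be made and the bond Si5-N8 has to be broken in `C[Si:5](C)(C)[N:8](c1ccc(Br)cc1)[CH:4]=[O:6]>>C[Si:5](C)(C)[O:6]/[CH:4]=[N:8]/c1ccc(Br)cc1`: what does this step consist of, and what barrier does it have?

The step drawn here, read from left to right, is a 1,3-shift of a silyl group from nitrogen to oxygen.

The reactant is a formamide with no hydrogen on its nitrogen. N8 bears three groups: the silicon atom Si5, the formyl carbon C4 and an aryl ring. Si5 carries three methyl groups, and N8 is its fourth neighbour. C4 carries one hydrogen, a single bond to N8 and a double bond to O6. O6 is terminal, bonded to C4 alone. The aryl ring is a benzene ring with a bromine atom para to N8. Along the chain Si5, N8, C4, O6 the two end atoms are not bonded to each other in the reactant; N8 and C4 lie between them. Reactant and product are isomers, and neither bears a formal charge.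

Si5-N8 breaks, and Si5-O6 forms. N8-C4 rises to a double bond and C4-O6 drops to a single bond. The three methyl groups, the hydrogen on C4 and the aryl ring with its bromine keep their bonds. New in the product are the silicon-oxygen bond Si5-O6 and the double bond N8-C4: Si5 now bears O6 and its three methyl groups, O6 bridges Si5 and C4, and N8 bears the aryl ring and its double bond to C4, with no silicon.

On geometries from B3LYP-D3(BJ)/def2-SVP throughout: electronic energies in the gas phase, with barriers from the reactant at its lowest located minimum. Between M06-2X/def2-TZVP and ωB97M-V/def2-TZVP this step's barrier moves by -1.1 kcal/mol: from 19.6 kcal/mol to 18.5 kcal/mol. For that change the class's median is -1.3 kcal/mol over 92 steps computed alike; eight of ten lie between -1.7 kcal/mol and -0.8 kcal/mol; this step lies inside that span. What to allow for on a next step of this class computed alike: 0.5 kcal/mol around the barrier at M06-2X/def2-TZVP with the class's median added, as in eight of ten or more of these steps. For this step too the sum came within the allowance: 18.3 kcal/mol, 0.2 kcal/mol from its barrier at ωB97M-V/def2-TZVP; taken as it is, the barrier at M06-2X/def2-TZVP misses that at ωB97M-V/def2-TZVP by 1.1 kcal/mol; this step is itself among the 92 steps counted.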